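Look at what sits on the reacting atoms in this drawing: `C[Se@@:7]([CH2:8][C:5](c1ncco1)=[CH2:1])=[O:6]>>C[Se:7][O:6][CH2:1][C:5](c1ncco1)=[CH2:8]`. As drawn, from left to right, this step is a [2,3]-sigmatropic rearrangement of an allylic sulfoxide or selenoxide (the Mislow-Evans type).

Start at selenium. What does Se7 carry in the reactant? It carries three groups: a methyl group, the oxygen O6 through a double bond, and the methylene carbon C8 through a single bond. The drawing also marks Se7 as a stereocentre. Now walk along the chain from C8. Then comes C5, and C5 has two further partners: the terminal methylene carbon C1, joined by a double bond, and an oxazole ring. That ring has five members, among them one nitrogen and one oxygen, and it is attached through the carbon that stands between those two heteroatoms. So you are looking at a three-carbon unit, C8, C5 and C1, with the oxazole on its middle carbon and selenium on one end.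

Which bonds change? Compare the labels on the two sides. C8-Se7 breaks and C1-O6 forms, one bond lost and one bond new. C5-C8 rises to a double bond, C1-C5 drops to a single bond, and Se7-O6 drops to a single bond.

What is new in the product, `[CH2:8]=[C:5]([CH2:1][O:6][Se:7]C)c1ncco1`? O6 now bridges Se7 and C1, Se7 bears the methyl group and O6 and has lost its stereo mark, and C8 is the terminal methylene carbon. At the saddle point the reacting atoms C1, C5, C8, Se7 and O6 form a ring of five atoms.

Geometries from B3LYP-D3(BJ)/def2-SVP; on them electronic energies in the gas phase, barriers from the reactant at its lowest located minimum. The barrier of this step: 16.5 kcal/mol at M06-2X/def2-TZVP; 16.4 kcal/mol at ωB97M-V/def2-TZVP; the move, -0.1 kcal/mol. Over 63 steps of the class, computed alike, that change has a median of +0.4 kcal/mol; its middle eight tenths run from -0.3 kcal/mol to +1.0 kcal/mol: this step lies inside that span. The class's median move, +0.4 kcal/mol, is small: what counts on a next step of this class computed alike is the allowance: the barrier at M06-2X/def2-TZVP with the median added came within 0.7 kcal/mol of the barrier at ωB97M-V/def2-TZVP in eight of ten or more of these steps. This step's own sum, 16.9 kcal/mol, misses its barrier at ωB97M-V/def2-TZVP by 0.5 kcal/mol: within the allowance; without the median added the miss is 0.1 kcal/mol; this step is one of the 63 steps counted.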